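Bonds to make and break, by atom label, straight off the drawing: `C[C:3]([N+](=O)[O-])=[CH2:5].Clc1ccc([C:1](=[O:4])[O:7][OH:6])cc1>>C[C@:3]1([N+](=O)[O-])[CH2:5][O:6]1.Clc1ccc([C:1]([OH:4])=[O:7])cc1`. The step drawn here, read from left to right, is an epoxidation of an alkene by a peracid (the Prilezhaev reaction).

New on the product side: C5-O6 forms and C3-O6 forms, both to the one oxygen O6, and H6-O4 forms over on the acid side. Gone from the reactant side: O6-O7 breaks and O6-H6 breaks. That makes three bonds formed and two broken. Beyond those, the double bond C5-C3 drops to a single bond. In the acid part, C1-O4 drops to a single bond and O7-C1 rises to a double bond. Note the swap of roles there: the carbonyl oxygen of the peracid is O4, the carbonyl oxygen of the acid is O7.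

Now the molecules. The alkene `[CH2:5]=[C:3](C)[N+](=O)[O-]` is a chain of three carbons. Its middle carbon, C3, carries a methyl group and a nitro group, the nitro nitrogen drawn with a formal plus charge and one of its oxygens with a formal minus charge. C5 is the methylene end, with two hydrogens. The peracid `[O:4]=[C:1]([O:7][OH:6])c1ccc(Cl)cc1` has a benzene ring with chlorine para to C1, and C1 is bonded to O4 and O7. O7 links on to O6, and O6 holds H6. On the other side, `C[C@:3]1([N+](=O)[O-])[CH2:5][O:6]1` is the epoxide, a three-membered ring with one oxygen. Its C3 is drawn with a defined configuration. The second product, `O=C(O)c1ccc(Cl)cc1`, is para-chlorobenzoic acid.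

Electronic energies in the gas phase are used throughout; only the level of the energy changes: the geometries are those of B3LYP-D3(BJ)/def2-SVP; a reaction energy is the difference between the separate, relaxed molecules of the two sides. For this step the calculation gives a reaction energy of -53.5 kcal/mol at M06-2X/def2-TZVP and of -50.4 kcal/mol at ωB97M-V/def2-TZVP, a shift of +3.1 kcal/mol. For this class (503 counted steps), the shift has its median at +3.1 kcal/mol; +2.5 kcal/mol to +3.8 kcal/mol holds eight of ten; this step is among those counted and lies inside that span. With a further step of this class in hand, the estimate of the reaction energy at ωB97M-V/def2-TZVP is the value at M06-2X/def2-TZVP plus 3.1 kcal/mol; the margin is 0.7 kcal/mol, as far as that span reaches from the median; it is the shift's spread that the margin measures: how near either level comes to the true value is another matter. Worked on this step, -53.5 kcal/mol plus 3.1 kcal/mol makes -50.4 kcal/mol: the value at ωB97M-V/def2-TZVP, to the tenth.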